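What can be trusted before any calculation? Only the drawing. In `C[C:7](Cl)=[C:4]=O.CC(C)[CH:9]=[O:6]>>CC(C)[C@@H:9]1[C@@:7](C)(Cl)[C:4](=O)[O:6]1`, C7 bears a methyl group and a chlorine and is doubly bonded to C4, which carries its own oxygen; C9 bears an isopropyl group and a hydrogen and is doubly bonded to O6. The step drawn here, read from left to right, is a [2+2] cycloaddition of a ketene with a carbonyl compound to a beta-lactone. Two bonds form, C7-C9 and C4-O6. C7-C4 drops to a single bond, and so does C9-O6. The product `CC(C)[C@H]1OC(=O)[C@]1(C)Cl` holds a four-membered ring.

What would a reader of these structures have to weigh? The forecaster reasoned that the chlorine on C7 should make C4 more electrophilic and lower the barrier somewhat. The forecaster thought that the branching of the isopropyl group should resist the approach of C9 to C7. From these two effects the forecaster guessed a figure for the barrier. The forecaster reasoned that trading two pi bonds for two sigma bonds should release a great deal of energy. It expected the four-membered ring to pay part of that back. It mistakenly thought that the chlorine should stabilise the ketene, which would trim the energy released further; chlorine in fact destabilises a ketene.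

Those are arguments, so how high is the barrier? What follows is electronic energy at ωB97M-V/def2-TZVP on geometries from B3LYP-D3(BJ)/def2-SVP in the gas phase wherever nothing else is named, with each barrier counted from the separated molecules. The calculation arrives at a barrier of 19.9 kcal/mol in electronic energy above the separated molecules at ωB97M-V/def2-TZVP//B3LYP-D3(BJ)/def2-SVP in the gas phase. The blind forecast of 32.0 kcal/mol for the barrier in electronic energy above the separated molecules at ωB97M-V/def2-TZVP//B3LYP-D3(BJ)/def2-SVP in the gas phase lies 12.1 kcal/mol over the calculated value.

Is that bare figure enough once the molecules vibrate? With zero-point energy included, the step has a barrier of 21.3 kcal/mol in electronic energy with zero-point energy above the separated molecules at ωB97M-V/def2-TZVP//B3LYP-D3(BJ)/def2-SVP in the gas phase. What about heat? The enthalpy of activation is the enthalpy difference between the saddle point and the starting molecules: electronic energy plus zero-point and thermal energy plus the pressure-volume term. Here it comes to a barrier of 20.6 kcal/mol in enthalpy above the separated molecules at ωB97M-V/def2-TZVP//B3LYP-D3(BJ)/def2-SVP in the gas phase.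

What remains to be asked of the free energy? Its plain version stands at a barrier of 34.1 kcal/mol in free energy (harmonic, 1 atm) above the separated molecules at ωB97M-V/def2-TZVP//B3LYP-D3(BJ)/def2-SVP in the gas phase. The standard state is one choice inside that number, and the next entry is a barrier of 32.2 kcal/mol in free energy (harmonic, 1 M) above the separated molecules at ωB97M-V/def2-TZVP//B3LYP-D3(BJ)/def2-SVP in the gas phase. The treatment of the low modes is the other choice, and it yields a barrier of 35.0 kcal/mol in free energy (low modes after Grimme, 1 atm) above the separated molecules at ωB97M-V/def2-TZVP//B3LYP-D3(BJ)/def2-SVP in the gas phase. With both choices made, the last entry is a barrier of 33.1 kcal/mol in free energy (low modes after Grimme, 1 M) above the separated molecules at ωB97M-V/def2-TZVP//B3LYP-D3(BJ)/def2-SVP in the gas phase.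

Where does the step lead? The path closes with a reaction energy of -35.7 kcal/mol in electronic energy between the minima at the two ends of the path at ωB97M-V/def2-TZVP//B3LYP-D3(BJ)/def2-SVP in the gas phase. Beside it stands a reaction energy of -32.5 kcal/mol in electronic energy between the minima at the two ends of the path at B3LYP-D3(BJ)/def2-SVP in the gas phase. The remaining figure is a reaction energy of -39.7 kcal/mol in electronic energy between the separate, relaxed molecules of the two sides at ωB97M-V/def2-TZVP//B3LYP-D3(BJ)/def2-SVP in the gas phase. As for where the step ends, the blind forecast of -20.0 kcal/mol for the reaction energy in electronic energy between the separate, relaxed molecules of the two sides at ωB97M-V/def2-TZVP//B3LYP-D3(BJ)/def2-SVP in the gas phase lies 19.7 kcal/mol over the calculated value.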